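What sits on and next to the reacting atoms? In `Clc1cccc([C:7]#[N+:1][N-:8][C:10]2=[C:4]([CH3:9])CCC2)c1>>Clc1cccc(/[CH:7]=[N:1]/[N:8]=[C:10]2/CCC[C:4]2=[CH2:9])c1`, C7 bears a phenyl ring with a chlorine meta to it, and C9 is a methyl carbon on C4, a member of a five-membered ring that also contains C10.

As drawn, from left to right, this step is a [1,6] shift of hydrogen from a methyl group, cis to the dipole on the far carbon of the vinyl group, to the nitrile carbon of an N-vinyl nitrile imine, giving an azine.

This shift is one of two rival steps of this nitrile imine, and this calculation does not show it to beat the other, ring closure to a 4H-pyrazole.

What is each molecule? The left side is a neutral molecule with two formal charges, plus on N1 and minus on N8, and a triple bond between C7 and N1. The right side carries no formal charge: two carbon-nitrogen double bonds flank the single bond between the two nitrogens, and C9 is a methylene end.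

Which atoms does the hydrogen link? Counting along the chain from C9 to C7 gives six atoms: C9, C4, C10, N8, N1, C7. H9-C7 forms and H9-C9 breaks. C7 bears no hydrogen on the left and one on the right, while C9 bears three on the left and two on the right.

What becomes of the bonds along the chain? C9-C4 rises to a double bond, and C9 stands outside the ring, so this double bond is exocyclic. C4-C10 drops to a single bond. C10-N8 rises to a double bond. N1-C7, drawn triple on the left, is drawn double on the right.

Throughout this class one molecule becomes another; energies, geometries and harmonic frequencies alike come from B3LYP-D3(BJ)/def2-SVP, gas phase; both reaction energies are differences between the reactant and the product, each at its lowest located minimum, product side less reactant side; each species counts as an ideal gas at 1 atm, 298.15 K; what is called the entropy term is minus the temperature times the change of entropy: plus where entropy is lost, minus where it is gained.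

In electronic energy the reaction energy is -21.5 kcal/mol, in free energy -19.3 kcal/mol: this step's correction comes to +2.2 kcal/mol.

The entropy term alone comes to +2.0 kcal/mol: as many molecules leave as entered, and what changes is mostly vibration; zero-point energy and thermal enthalpy make up the other +0.2 kcal/mol of the correction.

Leaving the class aside and counting all 17,607 computed steps in which one molecule becomes another, none larger than 26 non-hydrogen atoms, the median correction is +0.1 kcal/mol, four in five from -1.6 kcal/mol to +3.1 kcal/mol; for any such step of a class not counted here the rule by the count of molecules lets the electronic reaction energy stand as the estimate; margin 3.0 kcal/mol.

Counting this class alone, 99 steps give a median correction of +1.4 kcal/mol, four in five between +0.6 kcal/mol and +2.5 kcal/mol; this step's own correction lies inside that range.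

With the class known, add 1.4 kcal/mol to a further step's electronic reaction energy to get the one in free energy, with a margin of 1.1 kcal/mol (how far that range reaches from its median: at least four in five of the counted steps stay within that margin); it is the correction's spread that the margin measures: how accurate the reaction energy is at this level is another matter; the class's margin, 1.1 kcal/mol, is more than half of its median correction's 1.4 kcal/mol: the class's rule tells the sign of the correction rather than its size.

Worked on this step, the rule by the count of molecules keeps -21.5 kcal/mol; the calculation has -19.3 kcal/mol; the two lie 2.2 kcal/mol apart, inside the count's margin of 3.0 kcal/mol.

By the class's rule the estimate is -21.5 kcal/mol plus 1.4 kcal/mol, or -20.1 kcal/mol: a gap of 0.8 kcal/mol to the computed -19.3 kcal/mol, inside that rule's margin of 1.1 kcal/mol; the nearer estimate is the class's. On the same geometries the more reliable ωB97M-V/def2-TZVP gives this step an electronic reaction energy of -29.0 kcal/mol.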